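The groups on the reacting atoms can be read straight off the drawing: `COc1cccc(-[n:6]2[n:1][c:4](C)[o:5][c:7]2=O)c1>>COc1cccc([N-:6][N+:1]#[C:4]C)c1.O=[C:7]=[O:5]`. The starting material, `COc1cccc(-[n:6]2[n:1][c:4](C)[o:5][c:7]2=O)c1`, is a five-membered ring with a benzene ring attached to one of its nitrogens. Going round that ring from N6, the atoms run N1, C4, O5, C7 and back to N6. N1 and O5 carry no group of their own: N1 has N6 and C4 as its neighbours, and O5 has C4 and C7. N6 carries the benzene ring, and that benzene ring has a methoxy group meta to N6. C7 carries a carbonyl oxygen outside the ring. C4 carries a methyl group. The step drawn here, read from left to right, is a loss of carbon dioxide from a 1,3,4-oxadiazol-2(3H)-one to a nitrile imine.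

Two bonds of the ring break in this step: C4-O5 and N6-C7. These two bonds share no atom. On one side of the ring they are linked through O5 and C7, which are directly bonded; on the other side the link is the chain through N1. With those two bonds cut, the ring is open and two separate molecules stand on the right of the arrow. One is `O=[C:7]=[O:5]`. Its carbon is C7, which keeps O5 and its carbonyl oxygen. C7-O5, a single bond in the ring, rises to a double bond in this small molecule. The other is `C[C:4]#[N+:1][N-:6]c1cccc(OC)c1`. It holds the atoms N6, N1 and C4 in an open chain, and the methyl group on C4 and the benzene ring on N6 are still in place. C4-N1, a double bond in the ring, is drawn as a triple bond in this product. The drawing puts a formal plus charge on N1 and a formal minus charge on N6, and these two atoms stay joined. The methoxy group stands on the benzene ring on both sides of the arrow. A path from the saddle point runs down to the ring at one end and to the two separate molecules at the other.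

At B3LYP-D3(BJ)/def2-SVP in the gas phase: electronic energies, counted from the minimum at the reactant end of the path; a bond's progress is the share made of its change in Wiberg bond order between the path's two ends. 53.9 kcal/mol up to the saddle point, +38.5 kcal/mol from end to end of the path. The saddle point in numbers: C4-O5 2.31 Å (bond order 0.14) and N6-C7 1.75 Å (bond order 0.55). The 44 steps of its class, computed alike, have a median of 70% for how far the two breaking bonds have come at the saddle point, and eight of ten lie between 68% and 70%; here it is 70% on the mean: this step lies at the upper edge of that span, within a point of its end. Cut in two at their median reaction energy, +37.1 kcal/mol, these steps stand so: the less uphill half has its saddle points at a median of 70%, the other half at 70%: within a point of each other: in this class the two halves do not part; this step is of the more uphill half. Three classes computed alike, in the order of their median reaction energies, each with that median and with the median of how far the bonds have come at its saddle points: 78 steps of the kind a Diels-Alder reaction with an alkyne as the dienophile: -54.9 kcal/mol, 29%; 43 steps of the kind a [2,3]-sigmatropic rearrangement of an allylic sulfoxide or selenoxide (the Mislow-Evans type): -10.6 kcal/mol, 45%; this step's own class, 44 steps: +37.1 kcal/mol, 70%. In 98 of every 100 steps of this step's class the bond that stands in C4-O5's place is further along at the saddle point than the one in N6-C7's, in 0 the other way round; in 2 the two are level or no call can be made; in this step C4-O5 is the further along. On a next step of this step's class allow for 2 points to either side of the class's median: eight of ten or more of its steps lie within that. At the more reliable ωB97M-V/def2-TZVP the median reaction energy for the [2,3]-sigmatropic rearrangement of an allylic sulfoxide or selenoxide would be about -2 kcal/mol in place of -10.6 kcal/mol. In solution an allylic sulfoxide is as a rule more stable than its sulfenate, so that rearrangement usually runs slightly uphill.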